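`N#C[C@@H:6]1[C:8](=O)[CH:7]=[C:3]1c1ccccc1`

To make and break: C8-C6 breaks, and it is the one bond lost outright; no bond forms between atoms that were apart. Three other bonds change their drawn order in the same step: C8-C7 rises to a double bond, C3-C6 rises to a double bond, and C7-C3 drops to a single bond. The whole reaction as drawn is `N#C[C@@H:6]1[C:8](=O)[CH:7]=[C:3]1c1ccccc1>>N#C/[CH:6]=[C:3](/c1ccccc1)[CH:7]=[C:8]=O`.

The reactant, `N#C[C@@H]1C(=O)C=C1c1ccccc1`, is a four-membered carbon ring with a ketone in it. With labels: `N#C[C@@H:6]1[C:8](=O)[CH:7]=[C:3]1c1ccccc1`. Going round the ring: C8 is the carbonyl carbon, bonded to C6 and C7. C7 carries one hydrogen and is doubly bonded to C3. C3 carries the phenyl group and is bonded to C6. C6 carries the cyano group and one hydrogen, and it is the one stereocentre of the reactant. The two ends of the bond that goes are thus the carbonyl carbon and the carbon with the cyano group. The phenyl group stands on C3, the ring atom bonded to both C6 and C7.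

The product, `N#C/C=C(\C=C=O)c1ccccc1`, is an open chain, with labels `N#C/[CH:6]=[C:3](/c1ccccc1)[CH:7]=[C:8]=O`. Its carbons run C6, C3, C7, C8, and the oxygen ends the chain. The cyano group stays on C6, which keeps its hydrogen and is now a stereocentre no longer. The phenyl group stays on C3, which is now the branch point of the chain. C7 keeps its hydrogen. C8 now has a double bond on each side, one to C7 and one to its oxygen. As drawn, the cyano group on C6 and the phenyl group on C3 stand on opposite sides of the double bond joining those two atoms.

As drawn, this reaction is an electrocyclic ring opening of a cyclobutenone to a vinylketene; a card of that class is counted over 59 such reactions that we have computed ourselves, each with a path that joins its two ends; all of them are computed here along the path that forms the new stereogenic double bond in the (E) form, and have an aryl or hetaryl group as their varied group. A barrier counts from the minimum at the reactant end of the path; all energies are electronic, at ωB97M-V/def2-TZVP//B3LYP-D3(BJ)/def2-SVP in the gas phase. The card's barriers have a median of 29.2 kcal/mol; eight of ten lie between 24.1 kcal/mol and 37.2 kcal/mol. As an estimate for a member left out, the median of the others has a mean absolute error of 4.5 kcal/mol; for 20% of the members it lies within two kcal/mol. This reaction's own estimate, made without it, is 29.2 kcal/mol. Calculated, the barrier is 24.0 kcal/mol. Against the card's middle eight tenths this barrier lies at the span's lower edge. The estimate came out 5.2 kcal/mol too high, a miss larger than the card's mean error of 4.5 kcal/mol. At the saddle point, for C8-C6 eight of ten of the card's reactions have 2.11 Å to 2.17 Å, the card estimates 2.13 Å, and the calculation gives 2.16 Å. As judged by how far its bonds have changed, the saddle point is late.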